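`[CH:1]#[N+:7][NH-:8].CC(=O)N(C)[CH:2]=[CH2:5]`

The bonds to make are C1-C5 and N8-C2, and nothing has to break outright in `[CH:1]#[N+:7][NH-:8].CC(=O)N(C)[CH:2]=[CH2:5]>>CC(=O)N(C)[C@H:2]1[NH:8][N:7]=[CH:1][CH2:5]1`. The step drawn here, read from left to right, is a 1,3-dipolar cycloaddition of a nitrile imine to an alkene. The nitrile imine `[CH:1]#[N+:7][NH-:8]` is a chain of three heavy atoms: C1 carries one hydrogen and a triple bond to N7, N7 carries the formal positive charge, and N8, at the other end, carries one hydrogen and the formal negative charge. The alkene `CC(=O)N(C)[CH:2]=[CH2:5]` has its double bond between C2 and C5. C5 is a methylene end. C2 carries one hydrogen and the amide nitrogen, and that nitrogen also holds a methyl group and an acetyl group. The two molecules join end to end. C1, the carbon end of the nitrile imine, meets C5, the methylene end of the alkene, in the new bond C1-C5. N8, the nitrogen end, meets C2 in the new bond N8-C2. N7 forms no new bond and stays between C1 and N8. C1-N7 drops from a triple to a double bond, and C5-C2 drops to a single bond. At the saddle point the reacting atoms form a ring of five atoms: C1, N7, N8, C2 and C5. The product is a ring closed through the two new bonds, with the formal charges on N7 and N8 gone. In it C1 bears one hydrogen and its double bond to N7, C5 bears two hydrogens, N8 keeps its hydrogen, and C2 keeps its hydrogen and the amide nitrogen, as a stereocentre drawn in one configuration. In this class two molecules meet at the saddle point; level, geometries and harmonic frequencies: B3LYP-D3(BJ)/def2-SVP, gas phase; both barriers count from the separated molecules. Zero-point energy is what a molecule's vibrations keep at absolute zero; a barrier takes in its change from starting point to saddle point. A correction of +1.4 kcal/mol leads from 2.6 kcal/mol in electronic energy to 4.0 kcal/mol with zero-point energy. 176 reactions counted for the class: a median correction of +1.4 kcal/mol, four in five between +0.8 kcal/mol and +1.6 kcal/mol. Adding 1.4 kcal/mol to the electronic barrier of each of these reactions gave the one with zero-point energy to within 0.6 kcal/mol in at least four cases in five: the margin to keep. Here: 4.0 kcal/mol by the sum, 4.0 kcal/mol by the calculation: 0.0 kcal/mol apart, inside the margin.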